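`C=[C:2]=[C:5]=C.C[C:7](=O)[NH2:6]`

I begin with the bonds that change in the opening step. In step 1 C7-C2 and N6-C5 form and C7-N6 breaks. What am I holding? Two molecules: `C=C=C=C` and `CC(N)=O`. With labels they read `C=[C:2]=[C:5]=[CH2:3]` and `C[C:7](=O)[NH2:6]`. The hydrocarbon is an unbranched row of four carbons with three cumulated double bonds. C2 and C5 are its two inner carbons. C3 is the methylene carbon bonded to C5. The amide has a carbonyl carbon, C7. C7 bears a methyl group, an oxygen and the amino nitrogen N6.

Now I read the product side of this step. The acetyl group sits on C2. The amino group sits on C5. C5-C2 drops to a single bond. The two outer double bonds stay as drawn. The carbonyl oxygen and the methyl group are on C7 on both sides of this step. N6 has two hydrogens on both sides as well. That leaves one molecule, `C=C(N)C(=C)C(C)=O`, with labels `C=[C:2]([C:5](=[CH2:3])[NH2:6])[C:7](C)=O`. I check it against my reading. It has a backbone of four carbons with a methylene group at either terminus, which makes it a diene. One inner carbon bears the acetyl group, and the other bears the amino group. The drawn product has no ring. At the saddle point the reacting atoms C7, N6, C5 and C2 form a ring of four atoms.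

How high is that saddle point? I need a convention for the energies.

What is given here are electronic energies, without zero-point or thermal corrections, at B3LYP-D3/TZVP in the gas phase, and a barrier counts from the side before its step, each molecule optimised on its own. A trained classifier tied each saddle point to its reaction in the RGD1 data set, which reports no path followed from any of them at a DFT level; the energies, at B3LYP-D3/TZVP, are the set's own; bond orders and charges are ours, at B3LYP-D3(BJ)/def2-SVP on its geometries.

For the climb the calculation gives a barrier of 53.7 kcal/mol for step 1. The product side comes with a reaction energy of -26.9 kcal/mol for step 1. The way back then has a reverse barrier of 80.6 kcal/mol for step 1.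

What does the ring of four look like in that one picture? The geometry shows C7-C2 at 1.80 Å and N6-C5 at 2.13 Å and C7-N6 at 1.54 Å at the saddle point of step 1. One note on terms: by bond order is meant the Wiberg bond order in the IAO basis, by charge the IAO charge, at B3LYP-D3(BJ)/def2-SVP on the data set's geometries. Which of the two new bonds has the greater bond order there? I find a C7-C2 bond order of 0.54 at the saddle point of step 1 and an N6-C5 bond order of 0.32. The amide bond has a C7-N6 bond order of 0.84, and the bond between the inner carbons has a C5-C2 bond order of 1.40.

That step is told. I commit to its product and go on.

Which of several like atoms carries a label into the next step is our convention, no finding; otherwise an atom keeps its label throughout.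

In step 2 C7-C3 forms and C7-C2 breaks. I read the reactant side. C7 is bonded to C2. C2 is bonded to C5. C5 carries the amino group and a double bond to the methylene carbon C3. Now the product side. The acetyl group sits on C3. C2-C5 rises to a double bond. C5-C3 drops to a single bond. What molecule does that give? It gives `C=C=C(N)CC(C)=O`, with labels `C=[C:2]=[C:5]([CH2:3][C:7](C)=O)[NH2:6]`. I read it atom by atom. C2 has a double bond on each side, so this is an allene. C5 bears the amino group. C3 is a methylene group between C5 and the carbonyl carbon C7. The methyl group and the oxygen are on C7 on both sides of this step. The diene unit is gone. It is one molecule, and it has no ring as drawn. At the saddle point the reacting atoms C7, C2, C5 and C3 form a ring of four atoms.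

How high is this one? The computed climb is a barrier of 59.4 kcal/mol for step 2. The product side comes with a reaction energy of 13.2 kcal/mol for step 2. The way back has a reverse barrier of 46.2 kcal/mol for step 2.

Where does the acetyl carbon stand between its two carbon partners in the picture at the saddle point? The optimised structure has C7-C3 at 1.74 Å and C7-C2 at 1.74 Å at the saddle point of step 2. It also has a C7-C3 bond order of 0.71 and a C7-C2 bond order of 0.66. The backbone shows a C2-C5 bond order of 1.19 and a C5-C3 bond order of 1.10.

From the first structure to the last, by the labels: N6-C5 and C7-C3 are there at the end and were not at the start; C7-N6 was there at the start and is not at the end; C7-C2 forms and breaks again on the way.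

The last side is reached. What does the profile look like when I lay the two steps end to end?

We have joined these steps, which the data set holds as separate entries: one entry's product is the next entry's reactant, and its energies in the two entries agree within 0.05 kcal/mol. The numbers do not say that a molecule would take this road.

On the common scale I have the product of step 1 lying 26.9 kcal/mol below the starting molecules. On the barriers: the largest barrier, 59.4 kcal/mol, is step 2's, and no rise to a later saddle point is larger: judged by electronic energy, step 2 is the slowest step of this chain. The slowest step of this chain is not its highest point: step 2 has the largest barrier, and the highest point is the saddle point of step 1. For the bookkeeping of heights: the product of step 1 lies 26.9 kcal/mol below the starting molecules; step 2's barrier is 59.4 kcal/mol; so its saddle point lies 32.5 kcal/mol above the starting molecules. For the top: the saddle point of step 1, 53.7 kcal/mol above the starting molecules, is the highest point of this chain. And for the last structure: the end of this chain lies 13.7 kcal/mol below the starting molecules.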